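The groups at the reacting atoms stand in the drawing: `O=c1o[cH:9][cH:8][cH:5][c:3]1C(F)(F)F.FC(F)(F)[C:2]#[CH:1]>>O=C1O[C@H:9]2[CH:8]=[CH:5][C@:3]1(C(F)(F)F)[CH:1]=[C:2]2C(F)(F)F`. As drawn, from left to right, this step is a Diels-Alder reaction of a 2-pyrone with an alkyne. The pyrone `O=c1o[cH:9][cH:8][cH:5][c:3]1C(F)(F)F` is a six-membered ring holding one oxygen atom and a carbonyl carbon. Of its four remaining ring carbons, C3 is bonded to the carbonyl carbon and bears a trifluoromethyl group, while C9 is bonded to the ring oxygen and bears one hydrogen. C5 and C8 lie between them, each with one hydrogen. As drawn, the ring has double bonds at C3-C5 and C8-C9 and a single bond at C5-C8. The alkyne `[CH:1]#[C:2]C(F)(F)F` has a hydrogen on its end carbon C1 and a trifluoromethyl group on C2. Two bonds form. C3-C1 joins the ring carbon bearing the trifluoromethyl group to the alkyne carbon bearing hydrogen. C9-C2 joins the ring carbon bearing oxygen to the alkyne carbon bearing the other trifluoromethyl group. C3-C5 drops to a single bond, C8-C9 drops to a single bond, and C5-C8 rises to a double bond. C1-C2, a triple bond in the alkyne, drops to a double bond. The product `O=C1O[C@H:9]2[CH:8]=[CH:5][C@:3]1(C(F)(F)F)[CH:1]=[C:2]2C(F)(F)F` has a new six-membered carbon ring made of C3, C5, C8, C9, C2 and C1. The carbonyl carbon and the ring oxygen link C3 and C9 as a bridge, and both of these atoms are drawn with a defined configuration. Nothing was optimised in a solvent model: the gas-phase geometries are kept, and the energy in such a model is computed on them as they are; each barrier stands above the separated molecules; all barriers rest on electronic energies from B3LYP-D3(BJ)/def2-SVP. The barrier of this step is 14.3 kcal/mol in the gas phase, 16.4 kcal/mol in a conductor-like polarizable continuum model of acetonitrile; that makes a shift of +2.1 kcal/mol. Among the steps counted for the class, 389 in all, the barrier shifts by a median of +1.3 kcal/mol, in eight of ten steps by +0.4 kcal/mol to +2.2 kcal/mol; this step, itself counted, lies within that span. Turning to a further step of this class, add 1.3 kcal/mol to its barrier in the gas phase to estimate the one in the conductor-like model of acetonitrile, plus or minus 0.9 kcal/mol, the span's greatest distance from the median; the margin is as wide as the shift scatters in the class and says nothing of a model's accuracy; more than half of the median shift is margin here (0.9 kcal/mol of 1.3 kcal/mol): the direction carries to a further step, the size much less so. Carried out on this step, the rule gives 14.3 kcal/mol plus 1.3 kcal/mol, that is 15.6 kcal/mol; computed in the conductor-like model of acetonitrile, the barrier is 16.4 kcal/mol, and that leaves 0.8 kcal/mol, inside the margin; with nothing added the gap would be 2.1 kcal/mol.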